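The part that moves in each molecule here is the bond joining a pair of aromatic rings, and everything else rides along with one ring or the other. The step, each time, is a rotation about the bond between two aromatic rings, through the plane. An answer to this question starts from the atoms flanking each such bond and then follows those atoms through the turn. The neural network potential OrbMol v2 gave energies and geometries. The drawings come first, each read outward from its axis.

Compound P, `Cn1n[c:8](C#N)[c:7](-[c:6]2[cH:1]nc(N)c3oc(-c4csc5cnccc45)[cH:5][c:2]32)[cH:4]1`, carries its axis C6-C7 between a pyridine ring and a pyrazole ring. C6 belongs to the pyridine ring, which is fused to a furan ring, and C7 belongs to the pyrazole ring, where a nitrogen carries a methyl group. Of the four atoms beside the axis of compound P, C2 belongs to a fused ring, C1 bears a hydrogen, C8 bears a cyano group and C4 bears a hydrogen. The amino group on the pyridine ring and the bicyclic group on the furan ring both point away from the axis. Going through the plane brings C2 of compound P past C4 and C1 past C8.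

Compound Q, `N#C[c:15]1c(N)c2cnc(NC(=O)C3CC3)cc2[cH:13][c:9]1-[c:11]1[cH:10]ncc[c:12]1[CH3:14]`, turns about C11-C9. C9 lies in the carbocyclic ring of an isoquinoline, and C11 lies in a pyridine ring. Around C11-C9 of compound Q, C12 bears a methyl group, C10 bears a hydrogen, C15 bears a cyano group and C13 bears a hydrogen. The isoquinoline also carries an amino group beside C15, and its nitrogen-containing ring carries a cyclopropane amide far from the axis. At the saddle point C12 of compound Q faces C13 and C10 faces C15.

Compound R, `COc1c[cH:21][c:17](-[c:22]2[cH:20]c(-c3ccccc3O)nc(O)[c:24]2[C:19]#N)[c:23](OC)c1`, turns about C22-C17. C17 lies in a benzene ring and C22 in a pyridine ring. Around C22-C17 of compound R, C23 bears a methoxy group, C21 bears a hydrogen, C24 bears a cyano group and C20 bears a hydrogen. A further methoxy group stands across the benzene ring from C17, while the pyridine ring also carries a hydroxy group beside C24 and a phenyl ring bearing its own hydroxy group. At the saddle point C24 of compound R faces C21 and C20 faces C23.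

The molecules differ in more than the groups beside the axis. How do the barriers to this rotation rank across the set? The answer begins with the geometry of each turn.

The twist of one ring against the other of compound P goes from about 40° in the form it leaves to 0° in the transition state and to about 40° in the form it reaches. Where C2 of compound P passes C4, H5···H4 closes to 2.01 Å at the saddle. The angle between the two ring planes of compound Q moves from about 65° through 1° at the transition state to about 70°. On the edge where C12 of compound Q faces C13, the closest contact at the saddle point is H14···H13 at 1.91 Å. The angle between the two ring planes of compound R moves from about 50° through 0° in the transition structure to about 50°. Where C24 of compound R passes C21, C19···H21 closes to 2.08 Å at the saddle.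

The energies follow from these same geometries. Gas-phase electronic energy is meant, counted from the starting form. The calculation returns a 2.0 kcal/mol barrier for compound P and a barrier of 8.1 kcal/mol for compound R. The remaining drawing carries a 14.7 kcal/mol barrier for compound Q. A single starting conformer stands behind each barrier. The forms reached at the end of each turn also need a word. The end of compound P lies at 0.2 kcal/mol against the start, which counts as level. End minus start of compound Q comes to 0.1 kcal/mol, and the two count as level. The end minus the start of compound R comes to 0.2 kcal/mol, and the two count as level. The potential was fitted to ωB97M-V in def2-TZVPD. All the energies above come from that same treatment. One transition state was computed per molecule, and more may exist. The barriers can now be set side by side. Ranked by rising barrier: compound P, compound R, compound Q.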